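Student: What happens between carbon monoxide and this hydroxamic acid, and what barrier does the calculation give for the step?

Tutor: Start from the drawing, `[C-:9]#[O+:1].CC[C:2](=O)[NH:5]O>>CC[C:2](=O)[C:9](=[O:1])[NH:5]O`, where an ethyl group and a carbonyl oxygen sit on C2, and a hydroxyl group and one hydrogen sit on N5, the nitrogen next to it. A carbon-carbon bond forms, a carbon-nitrogen bond forms, a carbon-nitrogen bond breaks and a carbon-oxygen triple bond becomes a double bond: this pattern the step shares with the other members of its class, steps that start from two molecules, all from a public data set, all recomputed alike. Membership goes by the changing bonds and by which of them share an atom, not by what else the molecules bear; the largest member has 10 non-hydrogen atoms.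

Now take the two molecules in turn. In carbon monoxide, `[C-:9]#[O+:1]`, C9 carries the formal negative charge and O1 the formal positive charge, and a triple bond joins them. The partner, `CC[C:2](=O)[NH:5]O`, is an open chain in which the carbonyl carbon C2 is bonded directly to N5. The step takes place at that link: N5-C2 breaks, and C9 comes to stand between the two atoms. C2-C9 forms as a new bond, N5-C9 forms as a new bond, and C9-O1 drops to a double bond. The product, `CC[C:2](=O)[C:9](=[O:1])[NH:5]O`, carries no formal charge and has two adjacent carbonyl groups as its new feature: C2 now bears C9 in place of N5, and C9 bears C2, N5 and O1.

Electronic energies in the gas phase, barriers from the separated molecules; both levels on geometries from B3LYP-D3(BJ)/def2-SVP. -3.4 kcal/mol: by so much this step's barrier moves from B3LYP/def2-SVP, 54.1 kcal/mol, to B3LYP-D3(BJ)/def2-SVP, 50.7 kcal/mol. Among the 68 steps of its class computed alike the median move is -3.4 kcal/mol; between -4.0 kcal/mol and -2.9 kcal/mol lie eight of ten: this step lies inside that span. Add the class's median to a barrier at B3LYP/def2-SVP: in eight of ten or more of these steps the sum lay within 0.6 kcal/mol of the barrier at B3LYP-D3(BJ)/def2-SVP; on a next step of the class allow for as much. If nothing is added, this step's barrier at B3LYP/def2-SVP is 3.4 kcal/mol off the one at B3LYP-D3(BJ)/def2-SVP; the class's median added gives a sum of 50.7 kcal/mol, 0.0 kcal/mol away: within the allowance. This step belongs to the 68 steps counted.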